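`Fc1cccc([N:7]=[N+:1]=[N-:9])c1.N#CC[CH:3]=[CH2:6]`

Which number is "the barrier" of this azide and alkene step, when so many can be quoted?

Start from the ring of five atoms in which the bonds change, N7, N1, N9, C6 and C3, in the step `Fc1cccc([N:7]=[N+:1]=[N-:9])c1.N#CC[CH:3]=[CH2:6]>>N#CC[C@H:3]1[N:7](c2cccc(F)c2)[N:1]=[N:9][CH2:6]1`. The step drawn here, read from left to right, is a 1,3-dipolar cycloaddition of an azide to an alkene. N7 carries the fluorinated aryl ring, C3 carries the cyanomethyl group, and C6 is a methylene end. N7-C3 is a new bond and N9-C6 is a new bond, while N7-N1 drops to a single bond and C3-C6 drops to a single bond.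

Now the open questions. How high does this saddle point stand above the two separated molecules? How far does that height move with the kind of energy, with the level of theory and with the medium?

To have one number to begin from: unless something else is named, barriers are counted from the separated molecules and given in electronic energy, in the gas phase, at ωB97M-V/def2-TZVP//B3LYP-D3(BJ)/def2-SVP. The calculation gives a barrier of 18.3 kcal/mol above the separated molecules, in electronic energy at ωB97M-V/def2-TZVP//B3LYP-D3(BJ)/def2-SVP in the gas phase.

Zero-point energy enters next, and the step has a barrier of 19.4 kcal/mol above the separated molecules, in electronic energy with zero-point energy at ωB97M-V/def2-TZVP//B3LYP-D3(BJ)/def2-SVP in the gas phase. With enthalpy the step has a barrier of 18.9 kcal/mol above the separated molecules, in enthalpy at ωB97M-V/def2-TZVP//B3LYP-D3(BJ)/def2-SVP in the gas phase. Free energy comes next, in its harmonic form, and the step has a barrier of 32.2 kcal/mol above the separated molecules, in free energy (harmonic, 1 atm) at ωB97M-V/def2-TZVP//B3LYP-D3(BJ)/def2-SVP in the gas phase. The other standard state gives a barrier of 30.3 kcal/mol above the separated molecules, in free energy (harmonic, 1 M) at ωB97M-V/def2-TZVP//B3LYP-D3(BJ)/def2-SVP in the gas phase.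

The treatment of low modes after Grimme gives each vibration an entropy between that of a harmonic oscillator and that of a free rotor, the softer the vibration, the closer to the rotor, while zero-point energy and enthalpy stay harmonic. With that treatment the step has a barrier of 33.3 kcal/mol above the separated molecules, in free energy (low modes after Grimme, 1 atm) at ωB97M-V/def2-TZVP//B3LYP-D3(BJ)/def2-SVP in the gas phase. The same treatment with the other standard state gives a barrier of 31.4 kcal/mol above the separated molecules, in free energy (low modes after Grimme, 1 M) at ωB97M-V/def2-TZVP//B3LYP-D3(BJ)/def2-SVP in the gas phase.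

The level of theory is the next thing to vary. Keeping the structures of the saddle point and of the minima on both sides as B3LYP-D3(BJ)/def2-SVP gave them, the barrier in electronic energy above the separated molecules in the gas phase is 12.0 kcal/mol at B3LYP-D3(BJ)/def2-SVP, 9.7 kcal/mol at B3LYP-D3(BJ)/6-31G(d), 16.8 kcal/mol at M06-2X/6-311+G(d,p), 15.0 kcal/mol at PBE0-D3(BJ)/def2-TZVP and 18.3 kcal/mol at ωB97M-V/def2-TZVP. Each of these also stands against the level that supplied the geometries. In electronic energy in the gas phase, the change from B3LYP-D3(BJ)/def2-SVP to B3LYP-D3(BJ)/6-31G(d)//B3LYP-D3(BJ)/def2-SVP lowers the barrier, counted from the separated molecules, by 2.3 kcal/mol. Likewise, in electronic energy in the gas phase, the change from B3LYP-D3(BJ)/def2-SVP to M06-2X/6-311+G(d,p)//B3LYP-D3(BJ)/def2-SVP raises the barrier, counted from the separated molecules, by 4.8 kcal/mol. In the same way, in electronic energy in the gas phase, the change from B3LYP-D3(BJ)/def2-SVP to PBE0-D3(BJ)/def2-TZVP//B3LYP-D3(BJ)/def2-SVP raises the barrier, counted from the separated molecules, by 3.0 kcal/mol.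

Last comes the medium. To begin with, the barrier, counted from the separated molecules, moves by 0.3 kcal/mol on the way from the gas phase into the SMD (solvation model based on density) continuum model of acetonitrile, at B3LYP-D3(BJ)/def2-SVP, in electronic energy: the two values count as about the same. Next, the barrier, counted from the separated molecules, moves by 0.6 kcal/mol on the way from the gas phase into a conductor-like polarizable continuum model of toluene, at B3LYP-D3(BJ)/def2-SVP, in electronic energy: the two values count as about the same. Then, the barrier, counted from the separated molecules, moves by 0.2 kcal/mol on the way from the gas phase into the SMD (solvation model based on density) continuum model of toluene, at B3LYP-D3(BJ)/def2-SVP, in electronic energy: the two values count as about the same.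

Where does the step lead? It ends at `N#CC[C@@H:3]1[CH2:6][N:9]=[N:1][N:7]1c1cccc(F)c1`, a five-membered ring with N7 bonded to C3 and N9 bonded to C6. The step has a reaction energy of -20.6 kcal/mol between the minima at the two ends of the path, in electronic energy at B3LYP-D3(BJ)/def2-SVP in the gas phase. It also has a reaction energy of -24.3 kcal/mol between the minima at the two ends of the path, in electronic energy at ωB97M-V/def2-TZVP//B3LYP-D3(BJ)/def2-SVP in the gas phase.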